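`C[N:2]=[N+:1]=[N-:5].CC/[CH:3]=[CH:8]/C=O>>CC[C@H:3]1[N:2](C)[N:1]=[N:5][C@@H:8]1C=O`

`C=C[N:2]=[N+:1]=[N-:5].CC/[CH:3]=[CH:8]/C=O>>C=C[N:2]1[N:1]=[N:5][C@H:8](C=O)[C@H:3]1CC`

As drawn, from left to right, either reaction is a 1,3-dipolar cycloaddition of an azide to an alkene.

The single change between the two structures lies on the azide: the methyl member has a methyl group on N2, and the vinyl member has a vinyl group there. N2 is one of the two azide atoms that take up a new bond to carbon, so the changed group stands directly on a reacting atom. Each azide is a chain of three nitrogens, N2, N1 and N5, with a formal positive charge on the central N1 and a formal negative charge on the terminal N5. The partner, the same in both members, is an unsaturated aldehyde of five carbons: C3 bears an ethyl group, C8 bears the aldehyde group, and the double bond joins C3 and C8. Two bonds form, N2-C3 and N5-C8, and none breaks. C3-C8 drops to a single bond, and N2-N1 drops to a single bond. The vinyl group's own double bond takes no part in the drawn change. Each product is a neutral triazoline, a ring of five atoms: N2, N1, N5, C8 and C3, with a double bond between N1 and N5 and all three substituents on their original atoms.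

Gaps of 1.0 kcal/mol or less are left uncalled; all barriers here are electronic energies from one level, B3LYP-D3(BJ)/def2-SVP; the energies in both media rest on the geometries optimised in the gas phase; a barrier means, for both members, the height above the separated molecules. In the gas phase the calculation gives 10.6 kcal/mol for the methyl member and 12.1 kcal/mol for the vinyl member: the two lie 1.5 kcal/mol apart, and the methyl member has the lower barrier. In a conductor-like polarizable continuum model of toluene, the methyl member has a barrier of 11.7 kcal/mol and the vinyl member one of 12.8 kcal/mol; the gap is 1.1 kcal/mol, and the lower barrier is the methyl member's. Set against the gas phase, the conductor-like model of toluene moves the methyl member's barrier by +1.1 kcal/mol and the vinyl member's by +0.7 kcal/mol: the gap (the vinyl member's barrier less the methyl member's) goes from +1.5 kcal/mol to +1.1 kcal/mol and so moves by 0.4 kcal/mol. For the 490 pairs counted in this class, which 505 reactions make up, the median size of a barrier's move is 0.8 kcal/mol, that of a gap's move 0.3 kcal/mol; 0.6 kcal/mol or less is the move of eight gaps in ten; among the 278 pairs with a called gap in the gas phase the order is the same in the conductor-like model of toluene for 253, the other way round for none and too close to call for 25; the count takes in this pair too. If a further pair of this class is in question, the gap in the conductor-like model of toluene is estimated as the gap in the gas phase, plus or minus 0.6 kcal/mol in eight cases of ten; against a gap's 0.3 kcal/mol, a barrier's own median move is 0.8 kcal/mol: twice as much or more; what is counted is what the change of medium does to a pair's gap, not the error of the continuum model. This pair's own move of the gap, 0.4 kcal/mol, lies within the 0.6 kcal/mol that covers eight cases of ten; the methyl member has the lower barrier in the gas phase and in the conductor-like model of toluene alike: the order holds.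

How often such an estimate holds was counted on some computed cases of the class; for further cases it may hold less often.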